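Notes to self, nitrone step. Start with what the drawings give. One molecule, `CC[N+:3](=[CH2:5])[O-:7]`, has a chain of three atoms that matter: C5, N3 and O7. C5 is a methylene end joined to N3 by a double bond. N3 carries the ethyl group and the formal positive charge, and O7 carries the formal negative charge and has no other neighbour. The other molecule, `O=C(C(F)(F)F)[C:6]1=[CH:4]CCC1`, is a five-membered carbon ring with a double bond between C6 and C4. C6 bears a carbonyl group, and the carbonyl carbon in turn bears a trifluoromethyl group. C4 bears one hydrogen, and its other ring neighbour is a plain methylene.

As drawn: `CC[N+:3](=[CH2:5])[O-:7].O=C(C(F)(F)F)[C:6]1=[CH:4]CCC1>>CC[N:3]1[CH2:5][C@:6]2(C(=O)C(F)(F)F)CCC[C@@H:4]2[O:7]1`.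

As drawn, from left to right, this step is a 1,3-dipolar cycloaddition of a nitrone to an alkene. The ring that holds the reacting double bond sits under the dipole's middle atom, and the group on that ring's reacting carbon points away from that atom.

Reading across the arrow, two bonds form, C5-C6 and O7-C4. C5-N3 drops to a single bond, and C6-C4 drops to a single bond. The drawn product is a pair of fused five-membered rings. In it, N3 keeps the ethyl group and stands between C5 and O7, C6 keeps the carbonyl group, and C4 keeps its hydrogen.

Still open: the place of the transition state, its height, and the order in which the two new bonds change.

Housekeeping for the numbers: unless something else is named, barriers are counted from the complex of the two partners and given in electronic energy, in the gas phase, at B3LYP-D3(BJ)/def2-SVP. Also, bond orders are Wiberg bond orders in the IAO basis.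

In the calculation, C5-C6 and O7-C4 are the pairs to watch: at 3% of the stretch of the path in which the bonds change, the electronic energy at B3LYP-D3(BJ)/def2-SVP in the gas phase is 3.6 kcal/mol above the complex of the two partners, with C5-C6 at 2.95 Å (bond order 0.03), O7-C4 at 2.42 Å (0.09).

Where does the transition state lie? The transition state lies at 51% of the stretch of the path in which the bonds change.

How high is it? The calculation gives a 12.5 kcal/mol barrier in electronic energy above the complex of the two partners at B3LYP-D3(BJ)/def2-SVP in the gas phase. Beside it stands a 13.8 kcal/mol barrier in electronic energy above the complex of the two partners at ωB97M-V/def2-TZVP//B3LYP-D3(BJ)/def2-SVP in the gas phase.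

Do C5-C6 and O7-C4 change together or one after the other? Along the path C5-C6 lags behind O7-C4. Along the path the bonds change in one stage.

Where along the stretch does each of the two reach its midpoint? O7-C4 is half changed at 47% of the stretch of the path in which the bonds change, and C5-C6 is half changed at 70% of that stretch.

Back to the same two pairs, C5-C6 and O7-C4: at 96% of the stretch of the path in which the bonds change, the electronic energy at B3LYP-D3(BJ)/def2-SVP in the gas phase is 6.2 kcal/mol below the complex of the two partners, with C5-C6 at 1.70 Å (bond order 0.84), O7-C4 at 1.47 Å (0.91).

At 96% of that stretch the path is not yet at its end: the energy there lies 8.8 kcal/mol above the minimum at the product end of the path. The calculation gives a reaction energy of -15.0 kcal/mol in electronic energy between the minima at the two ends of the path at B3LYP-D3(BJ)/def2-SVP in the gas phase.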